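Which groups sit on or next to the reacting atoms of `O=C[C:5]([CH:7]=[CH2:9])=[CH2:3].C1CC1[CH:1]=[S:6]>>O=C[C:5]1=[CH:7][CH2:9][S:6][C@H:1](C2CC2)[CH2:3]1`? As drawn, from left to right, this step is a hetero-Diels-Alder reaction of a diene with a thiocarbonyl compound.

In the diene `[CH2:9]=[CH:7][C:5](=[CH2:3])C=O`, the chain C3, C5, C7, C9 carries two carbon-carbon double bonds, and C3 and C9 are its methylene ends. The inner carbon C5 carries a formyl group, and the inner carbon C7 carries one hydrogen. In `[S:6]=[CH:1]C1CC1`, C1 and S6 share the double bond. C1 bears a hydrogen and a cyclopropyl ring.

Which bonds change between these atoms? Two bonds form: C3-C1 joins one methylene end to the thiocarbonyl carbon, and C9-S6 joins the other methylene end to sulfur. C1-S6 drops to a single bond, as do C3-C5 and C7-C9, and C5-C7 rises to a double bond.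

What is new in the product `O=C[C:5]1=[CH:7][CH2:9][S:6][C@H:1](C2CC2)[CH2:3]1`? It has a six-membered ring holding one sulfur atom. C1 is now a stereocentre, and S6 now has two carbon neighbours.

Counted from the separated molecules: electronic energies, gas phase, geometries from B3LYP-D3(BJ)/def2-SVP throughout. Between B3LYP/def2-SVP and B3LYP-D3(BJ)/def2-SVP this step's barrier moves by -10.9 kcal/mol: from 13.2 kcal/mol to 2.3 kcal/mol. The median move among 148 steps of its class computed alike is -12.4 kcal/mol; the middle eight tenths reach from -14.7 kcal/mol to -9.6 kcal/mol: this step lies inside that span. The B3LYP-D3(BJ)/def2-SVP barrier of a next step computed alike is estimated from its B3LYP/def2-SVP barrier by adding the class's median, and 2.8 kcal/mol is the allowance: among the steps counted the allowance covered eight of ten or more. Two distances for this step: 10.9 kcal/mol between its barriers at B3LYP/def2-SVP and at B3LYP-D3(BJ)/def2-SVP as they stand, 1.5 kcal/mol once the median is added (0.8 kcal/mol): the latter is within the allowance. This step does not belong to the 148 steps counted.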